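`C[C:2](=[O:8])[C:5](c1ccccn1)=[C:10]=[O:4].C[C:9](C(F)(F)F)=[O:3]`

What does replacing the 2-pyridyl group on C5 by an oxazol-2-yl group do to the barrier of this ring closure and to its transition state? In `C[C:2](=[O:8])[C:5](=[C:10]=[O:4])c1ccccn1` and `C[C:2](=[O:8])[C:5](=[C:10]=[O:4])c1ncco1`, C5 carries the ring and stands between C2, which bears a methyl group and O8, and the ketene carbon C10, which bears O4. The partner `C[C:9](=[O:3])C(F)(F)F` offers C9, with a methyl group and a trifluoromethyl group, and its oxygen O3. Two bonds form, O8-C9 and C10-O3. C2-C5 rises to a double bond, and O8-C2, C5-C10 and C9-O3 each drop to a single bond. The product, `C[C:2]1=[C:5](c2ccccn2)[C:10](=[O:4])[O:3][C@:9](C)(C(F)(F)F)[O:8]1` for the 2-pyridyl case, has a six-membered ring. The varied ring sits on C5, an atom that forms no new bond but stands directly next to C10, where C10-O3 forms.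

The forecaster reasoned that the oxazol-2-yl ring would withdraw more strongly than the 2-pyridyl ring, because its attached carbon had both a ring nitrogen and a ring oxygen beside it. A stronger pull on the ketene system should make C10 a better acceptor for O3. It argued that the five-membered ring would sit more comfortably beside the forming ring than the six-membered one. Both effects should give the oxazol-2-yl member the lower barrier. The forecaster judged the two rings alike in overall character and put a figure on the gap from that.

Turning to the energies, what follows is electronic energy at ωB97M-V/def2-TZVP on geometries from B3LYP-D3(BJ)/def2-SVP in the gas phase wherever nothing else is named, with each barrier counted from the separated molecules. The blind forecast that the oxazol-2-yl member would have the lower barrier holds: the barrier in electronic energy above the separated molecules at ωB97M-V/def2-TZVP//B3LYP-D3(BJ)/def2-SVP in the gas phase for the oxazol-2-yl member, 6.0 kcal/mol, is lower than that for the 2-pyridyl member, 8.3 kcal/mol. As to the size of the difference, the blind forecast of 1.5 kcal/mol for the gap by which the oxazol-2-yl member would lie below the other, both barriers taken in electronic energy above the separated molecules at ωB97M-V/def2-TZVP//B3LYP-D3(BJ)/def2-SVP in the gas phase, came out 0.8 kcal/mol too small, which counts as a hit. Read from one member to the other, the barrier in electronic energy above the separated molecules at ωB97M-V/def2-TZVP//B3LYP-D3(BJ)/def2-SVP in the gas phase of the oxazol-2-yl member lies 2.3 kcal/mol below that of the 2-pyridyl member.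

Now the transition states. By bond order is meant the Wiberg bond order in the IAO basis, by charge the IAO charge, at B3LYP-D3(BJ)/def2-SVP. The bond to ask about is C10-O3, on the carbon joined to C5, and then O8-C9, at the other end of the new ring. At the transition state of the oxazol-2-yl member, C10-O3 and O8-C9 are about equally far along, and O8-C9 and C10-O3 are about equally far along at the transition state of the 2-pyridyl member. As for the position along the path, the transition state is early in both members. Across the pair, the two members are about the same in the share of its change in bond order that O8-C9 has made, the share of its change in bond order that C10-O3 has made, the charge on O8, the charge on C9 and the charge on O3, all at the transition state. The carbon beside the ring remains to be looked at: the 2-pyridyl member has a charge of 0.49 e on C10 at the transition state of the 2-pyridyl member, and the oxazol-2-yl member has a charge of 0.51 e on C10 at the transition state of the oxazol-2-yl member.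

The step ends in the closed ring, and the reaction energy in electronic energy between the separate, relaxed molecules of the two sides at ωB97M-V/def2-TZVP//B3LYP-D3(BJ)/def2-SVP in the gas phase for the oxazol-2-yl member, -29.9 kcal/mol, is lower than that for the 2-pyridyl member, -28.7 kcal/mol. Finally, the barrier in electronic energy above the separated molecules at B3LYP-D3(BJ)/def2-SVP in the gas phase for the oxazol-2-yl member, 0.4 kcal/mol, is lower than that for the 2-pyridyl member, 4.1 kcal/mol.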